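Which bonds have to be made and broken here, atom by atom? Read them off the drawn reaction: `C[C:6]#[N+:7][CH-:1]/[C:4](C)=[N:8]/c1cccc(F)c1>>C[c:6]1[n:7][cH:1][c:4](C)[n:8]1-c1cccc(F)c1`. As drawn, from left to right, this step is a ring closure of a C-imidoyl nitrile ylide to an imidazole. One bond forms, C6-N8, and no bond breaks. What is the reactant? It is an open chain: C6 triple-bonded to N7, N7 bonded to C1, C1 bonded to C4, and C4 double-bonded to N8. N7 carries the formal positive charge, and C1, with its one hydrogen, carries the formal negative charge. What sits at the two ends of that chain? C6 bears a methyl group, and N8 bears a phenyl ring with a fluorine meta to the point of attachment. C4 bears the second methyl group. In the product, the new bond joins those two ends into a five-membered ring with no formal charges. C1-C4 rises to a double bond. C4-N8 drops to a single bond. C6-N7, a triple bond in the reactant, is a double bond in the product when you write it out with localised bonds. Every barrier is taken from the reactant at its lowest located minimum; the structures are the gas-phase ones throughout, and a solvent model is laid on them in single-point calculations; barriers are told in electronic energy, at B3LYP-D3(BJ)/def2-SVP. In the gas phase this step's barrier is 1.5 kcal/mol; in a conductor-like polarizable continuum model of toluene it is 2.1 kcal/mol: a change of +0.6 kcal/mol. In the class as counted, 64 steps, the same change of medium shifts the barrier by +0.5 kcal/mol in the median, and by +0.2 kcal/mol to +0.8 kcal/mol in eight of ten; this step, itself counted, lies within that span. For a further step that belongs to this class, add 0.5 kcal/mol to the value in the gas phase, and the result estimates that step's barrier in the conductor-like model of toluene, in most cases within 0.3 kcal/mol, the farthest that the span runs from its median; the margin tells how well the one medium's barrier can stand in for the other's, nothing on the continuum model's accuracy; the margin of this class is larger than half of its median shift (0.3 kcal/mol against 0.5 kcal/mol): in eight of ten counted steps the barrier shifts the same way, by +0.2 kcal/mol at one end and +0.8 kcal/mol at the other. Taking this step as the case, 1.5 kcal/mol plus 0.5 kcal/mol is 2.0 kcal/mol, beside 2.1 kcal/mol computed in the conductor-like model of toluene; the gap, 0.1 kcal/mol, lies inside the margin; with nothing added the gap would be 0.6 kcal/mol.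

How often such an estimate holds was counted on some computed cases of the class; for further cases it may hold less often.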